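How high is the barrier for this ring and this alkyne, and how much does the number differ from one level of theory to another?

Let us begin with the drawing: `c1ccc(-[c:1]2nc[cH:7][n:8][n:3]2)nc1.CCO[C:2]#[CH:5]>>CCO[c:2]1[c:1](-c2ccccn2)nc[cH:7][cH:5]1.[N:8]#[N:3]`. On the left stands a six-membered ring with three nitrogens. C1 carries a pyridine ring and is bonded to N3, N3 is bonded to N8, N8 is bonded to C7, and C7 carries one hydrogen. The alkyne has an ethoxy group on C2 and one hydrogen on C5. Now compare the right-hand side. C1-C2 forms and C7-C5 forms, so a new six-membered ring holds C1, C2, C5 and C7. C1-N3 breaks and N8-C7 breaks, and N3 and N8 leave as dinitrogen. In the product, C2 keeps its ethoxy group and is bonded to C1, which still carries the pyridine ring.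

The saddle point and the minima on both sides were optimised at B3LYP-D3(BJ)/def2-SVP, and each other level below is a single point on those geometries. The step drawn here, read from left to right, is a Diels-Alder reaction of a triazine or pyridazine with an alkyne in which dinitrogen leaves in the same kinetic step. From the saddle point the path followed at this level leads down to the aromatic ring and dinitrogen and passes the bicyclic adduct's geometry without stopping at a minimum.

That leaves three questions for us. How high is the barrier at the level of the geometry? What does each of the other levels give? How far does each of those barriers stand from the first one?

For the numbers that come, here the level is B3LYP-D3(BJ)/def2-SVP in the gas phase, energies are told in electronic energy and a barrier is measured from the separated molecules, save where something else is named. The calculation starts us off with a 15.4 kcal/mol barrier at B3LYP-D3(BJ)/def2-SVP in the gas phase, in electronic energy, above the separated molecules. Now we take the single points, one functional and basis set after another. The first of them yields a 25.4 kcal/mol barrier at B3LYP/6-31G(d)//B3LYP-D3(BJ)/def2-SVP in the gas phase, in electronic energy, above the separated molecules. The second gives a 14.3 kcal/mol barrier at B3LYP-D3(BJ)/6-31G(d)//B3LYP-D3(BJ)/def2-SVP in the gas phase, in electronic energy, above the separated molecules. The third, with another functional and another basis set, comes to a 23.8 kcal/mol barrier at ωB97X-D/def2-TZVP//B3LYP-D3(BJ)/def2-SVP in the gas phase, in electronic energy, above the separated molecules.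

Now the reaction energies, in the order we just used. For the whole change from the two reactants to the two products, the geometry's own level has a reaction energy of -104.3 kcal/mol at B3LYP-D3(BJ)/def2-SVP in the gas phase, in electronic energy, between the separate, relaxed molecules of the two sides. The first single point yields a reaction energy of -100.4 kcal/mol at B3LYP/6-31G(d)//B3LYP-D3(BJ)/def2-SVP in the gas phase, in electronic energy, between the separate, relaxed molecules of the two sides. The second gives a reaction energy of -105.0 kcal/mol at B3LYP-D3(BJ)/6-31G(d)//B3LYP-D3(BJ)/def2-SVP in the gas phase, in electronic energy, between the separate, relaxed molecules of the two sides. The third comes to a reaction energy of -105.3 kcal/mol at ωB97X-D/def2-TZVP//B3LYP-D3(BJ)/def2-SVP in the gas phase, in electronic energy, between the separate, relaxed molecules of the two sides.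

Finally, return to your second question and set each barrier beside the one at the geometry's own level. Taking the first single point, from B3LYP-D3(BJ)/def2-SVP to B3LYP/6-31G(d)//B3LYP-D3(BJ)/def2-SVP the barrier, counted from the separated molecules, rises by 10.0 kcal/mol; both barriers are in electronic energy in the gas phase. For the second, from B3LYP-D3(BJ)/def2-SVP to B3LYP-D3(BJ)/6-31G(d)//B3LYP-D3(BJ)/def2-SVP the barrier, counted from the separated molecules, falls by 1.1 kcal/mol; both barriers are in electronic energy in the gas phase. And for the third, from B3LYP-D3(BJ)/def2-SVP to ωB97X-D/def2-TZVP//B3LYP-D3(BJ)/def2-SVP the barrier, counted from the separated molecules, rises by 8.4 kcal/mol; both barriers are in electronic energy in the gas phase.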